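What does it take for `C1CC1[N+:5](=[CH2:1])[O-:3].C/[N:8]=[CH:7]/CC(F)(F)F>>C[N:8]1[CH2:1][N:5](C2CC2)[O:3][C@H:7]1CC(F)(F)F` to go, and where does the step end?

Begin with the frontier orbitals of the two molecules. Partner A is `[CH2:1]=[N+:5]([O-:3])C1CC1`, which bears C1, O3 and N5, and partner B is `C/[N:8]=[CH:7]/CC(F)(F)F`, which bears C7 and N8. The calculation places the HOMO of partner A at -6.1 eV at B3LYP-D3(BJ)/def2-SVP and the LUMO of partner A at -0.7 eV at B3LYP-D3(BJ)/def2-SVP. Partner B has the HOMO of partner B at -7.2 eV at B3LYP-D3(BJ)/def2-SVP and the LUMO of partner B at -0.5 eV at B3LYP-D3(BJ)/def2-SVP. Which filled orbital faces which empty one across the narrower gap? Here the gap from the HOMO of partner B to the LUMO of partner A at B3LYP-D3(BJ)/def2-SVP, 6.5 eV, is larger than the gap from the HOMO of partner A to the LUMO of partner B at B3LYP-D3(BJ)/def2-SVP, 5.6 eV.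

Now read the drawing. The step drawn here, read from left to right, is a 1,3-dipolar cycloaddition of a nitrone to an imine. In partner A, C1 is a methylene end, doubly bonded to N5. N5 also bears O3 and a cyclopropyl ring; it has a formal positive charge, and O3 has a formal negative one. In partner B, N8 bears a methyl group and is doubly bonded to C7. C7 bears a hydrogen and a methylene carrying the trifluoromethyl group. Two bonds form: C1-N8 and O3-C7. C1-N5 drops to a single bond, and N8-C7 drops to a single bond. The product is a ring of five atoms, with the cyclopropyl ring still on N5.

One convention for what comes next: by bond order is meant the Wiberg bond order in the IAO basis, by charge the IAO charge, at B3LYP-D3(BJ)/def2-SVP. How long are the new bonds at the saddle point, and how far has each one come? Does charge pass from one partner to the other?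

The transition state is endo, and its reacting atoms form a ring of five atoms. The optimised structure has lengths of 1.93 Å for C1-N8 and 2.15 Å for O3-C7 at the transition state, and it has a single imaginary frequency of 466i cm-1. The path closes with a C1-N8 distance of 1.46 Å at the product end of the path and an O3-C7 distance of 1.45 Å. The forming bonds show C1-N8 with a bond order of 0.46 at the transition state and O3-C7 with a bond order of 0.31. As a share of the whole change, C1-N8 stands at 46% of its change in bond order, and O3-C7 stands at 33% of its change in bond order. The bonds already present in the partners show C1-N5 with a bond order of 1.35, N8-C7 with a bond order of 1.55 and N5-O3 with a bond order of 1.16. On the question of charge, the saddle point carries a net charge of -0.01 e on partner A at the transition state and a net charge of 0.01 e on partner B at the transition state.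

Where does this put the saddle point between the two ends? Taking the new bonds as a pair, on average the two forming bonds stand at 40% of their change in bond order at the transition state, and this is an early transition state. Is there any halt along the way? In the calculation, the path has a single stage.

That leaves the height of the step and its end point. For these energies, unless the sentence names something else, read every energy as electronic energy at ωB97M-V/def2-TZVP on geometries from B3LYP-D3(BJ)/def2-SVP in the gas phase and every barrier as measured from the complex of the two partners. The calculation gives a 16.6 kcal/mol barrier at ωB97M-V/def2-TZVP//B3LYP-D3(BJ)/def2-SVP in the gas phase, in electronic energy, above the complex of the two partners. The step ends with a reaction energy of -16.5 kcal/mol at ωB97M-V/def2-TZVP//B3LYP-D3(BJ)/def2-SVP in the gas phase, in electronic energy, between the minima at the two ends of the path.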